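How far have the two new bonds come when this pair of molecules reaches its saddle point? On the board we have `C[CH:5]=[N+:6]=[N-:8].CN(C)[C:1]#[N:3]>>CN(C)[C:1]1=[N:3][N:8]=[N:6][C@H:5]1C`. As drawn, from left to right, this step is a 1,3-dipolar cycloaddition of a diazo compound to a nitrile. Partner A is `C[CH:5]=[N+:6]=[N-:8]`, which bears C5, N6 and N8, and partner B is `CN(C)[C:1]#[N:3]`, which bears C1 and N3.

Let us read the drawing. C5 carries a methyl group and a hydrogen, and N8 is the terminal nitrogen of the chain through N6. C1 carries the dimethylamino group. Two bonds form, C5-C1 and N8-N3. C5-N6 drops to a single bond, and C1-N3 is drawn triple on the left and double on the right. The product is a five-membered ring.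

Does all of this run in one stage, or does an intermediate stand on the way? Along the path the bonds change in one stage.

Now we look at the saddle point, where the reacting atoms form a ring of five atoms. The optimised structure has 2.13 Å for C5-C1 and 2.29 Å for N8-N3 at the transition state. For comparison, the ring in the product has C5-C1 measuring 1.51 Å at the product end of the path and N8-N3 measuring 1.40 Å.

How far has each bond come? Here charges are IAO charges and bond orders are Wiberg bond orders in the IAO basis, at B3LYP-D3(BJ)/def2-SVP. C5-C1 stands at 37% of its change in bond order at the transition state, and N8-N3 stands at 23% of its change in bond order. On average the two forming bonds stand at 30% of their change in bond order, and the saddle point is early.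

Which partner gives electrons? We can start with the two frontier orbital pairings: the gap from the HOMO of partner B to the LUMO of partner A at B3LYP-D3(BJ)/def2-SVP, 5.4 eV, is smaller than the gap from the HOMO of partner A to the LUMO of partner B at B3LYP-D3(BJ)/def2-SVP, 6.7 eV. In the calculation, partner A has given up 0.19 e of charge at the transition state, and partner B has taken up 0.19 e of charge at the transition state.

What does it cost to bend each partner into shape? For the energies, what follows is electronic energy at ωB97M-V/def2-TZVP on geometries from B3LYP-D3(BJ)/def2-SVP in the gas phase wherever nothing else is named, with each barrier counted from the complex of the two partners. The electronic distortion energy of partner B at B3LYP-D3(BJ)/def2-SVP in the gas phase, 16.4 kcal/mol, is smaller than that of partner A, 18.3 kcal/mol. Set against the attraction between the bent partners, the 18.3 kcal/mol of electronic energy to distort partner A, the 16.4 kcal/mol of electronic energy to distort partner B and the electronic interaction energy of -16.4 kcal/mol between them add up to the barrier of 18.3 kcal/mol in electronic energy above the separated molecules at B3LYP-D3(BJ)/def2-SVP in the gas phase.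

How high is the climb from the complex? The calculation gives a 27.1 kcal/mol barrier in electronic energy above the complex of the two partners at ωB97M-V/def2-TZVP//B3LYP-D3(BJ)/def2-SVP in the gas phase. And where does the step end? It ends with a reaction energy in electronic energy between the minima at the two ends of the path at ωB97M-V/def2-TZVP//B3LYP-D3(BJ)/def2-SVP in the gas phase that comes to -22.6 kcal/mol.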